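Student: When someone quotes "the barrier" for this cycloaddition, which number do they mean?

Tutor: Start with what is drawn. The diene is `Cl[c:8]1o[cH:7][cH:1][cH:3]1`, a five-membered ring with an oxygen between C8 and C7; C8 carries a chlorine, C7 a hydrogen. The alkene is `C/[CH:4]=[CH:2]\C#N`: C2 bears the cyano group, C4 a methyl group, and the two groups are cis. In the product `C[C@@H:4]1[C@H:7]2O[C@:8](Cl)([CH:3]=[CH:1]2)[C@@H:2]1C#N` the bonds C8-C2 and C7-C4 are new bonds, C3-C1 rises to a double bond, and C2-C4 drops to a single bond. The reacting atoms form a ring of six atoms at the transition state, which is endo.

Before any number, a forecaster looked at the structures alone. The forecaster reasoned that one cyano group activates the alkene only somewhat and that the methyl group on C4 works against it. It reasoned that the chlorine on C8 would do nothing to speed the addition. The barrier was expected to lie above that of a plain furan with a simple cyanoalkene. The forecaster argued that the furan gives up stabilization of its ring as the new bonds form, so the energy released should be limited.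

Now a convention is needed: energies are given in electronic energy at ωB97M-V/def2-TZVP//B3LYP-D3(BJ)/def2-SVP in the gas phase, unless something else is named, and a barrier is counted from the separated molecules. For the saddle point the calculation gives a barrier in electronic energy above the separated molecules at ωB97M-V/def2-TZVP//B3LYP-D3(BJ)/def2-SVP in the gas phase that comes to 20.4 kcal/mol. On that height, the blind forecast of 23.0 kcal/mol for the barrier in electronic energy above the separated molecules at ωB97M-V/def2-TZVP//B3LYP-D3(BJ)/def2-SVP in the gas phase was 2.6 kcal/mol too high. The blind forecast of -14.0 kcal/mol for the reaction energy in electronic energy between the separate, relaxed molecules of the two sides at ωB97M-V/def2-TZVP//B3LYP-D3(BJ)/def2-SVP in the gas phase was 0.5 kcal/mol too high, which counts as a hit.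

Next, the kind of energy. With vibrations at their lowest level included, going from electronic energy to electronic energy with zero-point energy at B3LYP-D3(BJ)/def2-SVP in the gas phase raises the barrier, counted from the separated molecules, by 1.3 kcal/mol. The enthalpy of activation is the difference in heat content between the saddle point and the starting molecules, thermal terms included. Here going from electronic energy to enthalpy at B3LYP-D3(BJ)/def2-SVP in the gas phase moves the barrier, counted from the separated molecules, by 0.6 kcal/mol, which counts as about the same. The free energy comes next: going from electronic energy to free energy (harmonic, 1 atm) at B3LYP-D3(BJ)/def2-SVP in the gas phase raises the barrier, counted from the separated molecules, by 14.7 kcal/mol. With the low modes treated after Grimme, going from electronic energy to free energy (low modes after Grimme, 1 atm) at B3LYP-D3(BJ)/def2-SVP in the gas phase raises the barrier, counted from the separated molecules, by 15.0 kcal/mol. Changing the standard state, the same saddle point has a barrier in free energy (harmonic, 1 M) above the separated molecules at ωB97M-V/def2-TZVP//B3LYP-D3(BJ)/def2-SVP in the gas phase that comes to 33.1 kcal/mol.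

Finally, keep the geometries and change the level: the barrier in electronic energy above the separated molecules in the gas phase, always with the saddle point and the minima on both sides as optimised at B3LYP-D3(BJ)/def2-SVP, comes to 16.8 kcal/mol at B3LYP-D3(BJ)/def2-SVP, 16.3 kcal/mol at B3LYP-D3(BJ)/6-31G(d), 20.8 kcal/mol at M06-2X/def2-TZVP, 19.2 kcal/mol at ωB97X-D/def2-SVP and 20.4 kcal/mol at ωB97M-V/def2-TZVP.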